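Two bonds have to be made in `c1ccc([C:8]#[N+:3][S-:5])cc1.CCO[C:7](C)=[CH2:9]>>CCO[C@@:7]1(C)[S:5][N:3]=[C:8](c2ccccc2)[CH2:9]1`: C8-C9 and S5-C7. Nothing is drawn as broken outright. C9-C7 drops to a single bond, and C8-N3, drawn triple among the reactants, is drawn double in the ring. One partner, `[S-:5][N+:3]#[C:8]c1ccccc1`, carries a phenyl group on C8, and from C8 the chain runs through N3 to S5, where it stops. N3 has only these two neighbours. The other partner, `[CH2:9]=[C:7](C)OCC`, has a methylene end, C9, doubly bonded to C7, and C7 bears a methyl group and an ethoxy group. Each new bond joins an end of one partner to an end of the other: C8 meets C9, and S5 meets C7. On the product side, `CCO[C@:7]1(C)[CH2:9][C:8](c2ccccc2)=[N:3][S:5]1` holds a five-membered ring. Read around that ring, the atoms run S5, N3, C8, C9, C7 and back to S5. C9 keeps its two hydrogens, C8 keeps its phenyl group, and C7 now has four different neighbours: S5, C9, the ethoxy oxygen and the methyl carbon.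

The step drawn here, read from left to right, is a 1,3-dipolar cycloaddition of a nitrile sulfide to an alkene.

The drawing gives the two ends of the step, and the rest has to come from the calculation. Three matters are open: the place of the transition state on the path, its height, and the sequence in which the two new bonds change. Energies are given in electronic energy at B3LYP-D3(BJ)/def2-SVP in the gas phase and a barrier is counted from the complex of the two partners, unless something else is named. The bond orders are of Wiberg's kind, in the IAO basis.

Where does the transition state lie? On the computed path, 25% of the stretch of the path in which the bonds change lies before the transition state. As for the bonds themselves, at the transition state the two forming bonds stand, on average, at 25% of their change in bond order; under 40% counts as early and over 60% as late, so it is early; the per cent of the stretch measures something else, the place on the way. How high does it stand? The calculation finds a barrier that comes to 13.0 kcal/mol above the complex of the two partners, in electronic energy at B3LYP-D3(BJ)/def2-SVP in the gas phase. Beside it stands a barrier that comes to 17.2 kcal/mol above the complex of the two partners, in electronic energy at ωB97M-V/def2-TZVP//B3LYP-D3(BJ)/def2-SVP in the gas phase.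

Do C8-C9 and S5-C7 change together, or one after the other? Along the path C8-C9 changes before S5-C7. In the calculation, C8-C9 reaches half of its change at 34% of the stretch of the path in which the bonds change, while S5-C7 reaches half of its change at 53% of that stretch. The path has a single stage.

The atoms to look at are the two pairs of the new bonds, C8-C9 and S5-C7. The point at 50% of the stretch of the path in which the bonds change has an electronic energy at B3LYP-D3(BJ)/def2-SVP in the gas phase of 1.2 kcal/mol above the complex of the two partners, with 1.72 Å for C8-C9 (bond order 0.82), 2.83 Å for S5-C7 (0.41). The same bonds, C8-C9 and S5-C7, are the ones to read again. The point at 98% of that stretch has an energy of -25.6 kcal/mol, with 1.52 Å for C8-C9 (bond order 0.99), 2.10 Å for S5-C7 (0.79). At 98% of that stretch the path is not yet at its end: the energy there lies 6.6 kcal/mol above the minimum at the product end of the path. The step carries a reaction energy that comes to -32.2 kcal/mol between the minima at the two ends of the path, in electronic energy at B3LYP-D3(BJ)/def2-SVP in the gas phase. B3LYP-D3(BJ)/def2-SVP puts this step's reaction energy too high: on the same geometries ωB97M-V/def2-TZVP gives -41.3 kcal/mol.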